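`CC[N-:8]/[N+:6](C)=[N:2]/C.COC(=O)[CH:9]=[CH2:1]`

N2-C9 and N8-C1 are the two bonds to be made in `CC[N-:8]/[N+:6](C)=[N:2]/C.COC(=O)[CH:9]=[CH2:1]>>CC[N:8]1[N:6](C)[N:2](C)[C@@H:9](C(=O)OC)[CH2:1]1`, and the drawing breaks none outright. The step drawn here, read from left to right, is a 1,3-dipolar cycloaddition of an azimine to an alkene. The azimine `CC[N-:8]/[N+:6](C)=[N:2]/C` is an open chain of three nitrogen atoms. N8 carries the ethyl group and the formal negative charge. N6, in the middle, carries a methyl group and the formal positive charge. N2 carries the other methyl group and is joined to N6 by a double bond. The alkene `[CH2:1]=[CH:9]C(=O)OC` is methyl acrylate: C9 bears the methoxycarbonyl group and one hydrogen, and C1 is the methylene end of the double bond. N2-N6 drops to a single bond, and C9-C1 drops to a single bond. New in the product `CC[N:8]1[CH2:1][C@H:9](C(=O)OC)[N:2](C)[N:6]1C` is a ring of three nitrogen and two carbon atoms, with no formal charge left on it. C9 now bears N2 beside the methoxycarbonyl group and is a stereocentre as drawn, and C1 bears N8. At the saddle point the reacting atoms form a ring of five atoms, in the endo arrangement, with the carbonyl group on C9 s-cis. The two barriers are taken from the separated molecules; one level serves throughout, B3LYP-D3(BJ)/def2-SVP in the gas phase, for geometries and harmonic frequencies too; in this class two molecules meet at the saddle point. To the electronic barrier is added the change in zero-point energy, the energy that a molecule's vibrations keep even at absolute zero. The electronic barrier of this step, 8.8 kcal/mol, becomes 10.5 kcal/mol with zero-point energy: the correction amounts to +1.7 kcal/mol. Among 198 steps of this class the correction runs from +1.2 kcal/mol to +2.0 kcal/mol in four cases of five, with +1.6 kcal/mol as its median; the step told here lies inside that range. On a further step of the class add 1.6 kcal/mol to the electronic barrier and keep a margin of 0.4 kcal/mol: that held in at least four of five counted steps. Checked on this step itself: 10.4 kcal/mol from the rule, 10.5 kcal/mol from the calculation, a distance of 0.1 kcal/mol, inside the margin.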